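`[CoH:1]<-1(<-[P:3](C)(c2ccccc2)C)(<-[C-:6]#[O+])(<-[CH2:2]=[CH:4]1CNc1c2cccnc2nc(SC)n1)<-[C-]#[O+]`

Co1 keeps the same spectator ligands on both sides of this step, and C4 keeps its side chain, which ends in a pyridopyrimidine ring system bearing a methylthio group. The step is drawn here: `[CoH:1]<-1(<-[P:3](C)(c2ccccc2)C)(<-[C-:6]#[O+])(<-[CH2:2]=[CH:4]1CNc1c2cccnc2nc(SC)n1)<-[C-]#[O+]>>[Co:1]([C@@H:4]([CH3:2])CNc1nc(SC)nc2c1cccn2)(<-[C-:6]#[O+])(<-[C-]#[O+])<-[P:3](C)(c1ccccc1)C`. The ligands on Co1 at the start include dimethylphenylphosphine and two carbon monoxide ligands, and Co1 also carries H1 and the side-on alkene of C2 and C4. In the end drawing, C2 has become a methyl group on C4, and C4 is a stereocentre attached to the metal. What happens here is a hydride shift from cobalt to the end carbon of a bound alkene. C2-H1 forms, and Co1-H1 and Co1-C2 pass into an agostic contact. A neural network potential named OrbMol v2 provided both energies and geometries; OrbMol v2 aims to copy ωB97M-V/def2-TZVPD, and a small network taught at this level on similar steps corrected both geometries and energies. The drawing leaves it out, but at the end H1 and C2 are still held by Co1, an agostic contact.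

The forecaster had the structures, the type of step, the method and a remark on the start, but no number. The forecaster read the start as an electron-saturated cobalt hydride and the end as an electron-short secondary alkyl, with a metal-hydrogen bond and the alkene's pi bond traded for a metal-carbon sigma bond and a carbon-hydrogen bond. It judged that the carbonyl ligands drew density from cobalt and made H1 less hydridic, while the phosphine, a stronger donor, strengthened back-donation and held the alkene more firmly, at some added cost for insertion. It reasoned that the alkene had first to turn into the plane of the Co1-H1 bond, losing back-bonding on the way, and that the phosphine added some crowding as the alkene swung in. It expected H1 to reach the unhindered terminal carbon while the substituted carbon stayed on cobalt, giving an alkyl somewhat strained by the chain next to the phosphine. It judged that an agostic contact or the chain's heteroatoms could partly ease the open site. It therefore expected a modest barrier and mild exothermicity, as the electron count dropped and only an agostic contact compensated. It pictured the saddle as fairly early to central and hydride-like, with the metal-hydrogen bond stretched only modestly and the new carbon-hydrogen contact still long.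

The path itself comes next. Energies are gas-phase electronic energy, counted from the starting minimum. This step carries a barrier of 11.5 kcal/mol. The barrier belongs to one initial conformer. The end lies 1.7 kcal/mol above the start, leaving 9.8 kcal/mol for the reverse step. The guess for the barrier, 11.0 kcal/mol, was 0.5 kcal/mol too low, and the guess for the end minus the start, -6.0 kcal/mol, ended up 7.7 kcal/mol too low. Electronic energies contain no zero-point energy, while a hydrogen moves in this step.

In the first minimum Co1-H1 is 1.47 Å, at the transition state 1.49 Å, in the second minimum 1.76 Å, and at the transition state C2-H1 is 1.66 Å, in the second minimum 1.16 Å. The forecast of 1.54 Å for Co1-H1 at the transition state proved 0.05 Å too long, and the guess of 1.75 Å for C2-H1 at the saddle ended up 0.09 Å too long. Co1-C2 measures 2.08 Å in the transition state, against 2.06 Å in the first minimum and 2.20 Å in the second minimum. In the frame of the alkene, at the transition state Co1-C4 is 2.03 Å, in the second minimum 1.94 Å, and C4-C2 runs from 1.39 Å through 1.41 Å in the transition state to 1.51 Å. Among the spectators, Co1-C6 measures 1.77 Å at the saddle point, against 1.80 Å in the first minimum and 1.75 Å in the second minimum. At the transition state the angle C4-Co1-H1 comes to 85°, and the angle Co1-H1-C2 measures 82° at the saddle. At the start the alkene lies across the line from Co1 to H1, and at the saddle point it is still partly turned. On Co1, P3 starts beside H1, and at the end it still stands beside H1.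

Some limits frame this case. All three points were computed as singlets. Forms with the ligands rearranged were not computed, and no other reactive group of the molecule was examined. The calculation did not choose which carbon ends on cobalt; the drawing set it.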